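Look at the reacting atoms as drawn, and at what sits on them: `O=[c:4]1[o:6][n:1][c:7](-[c:8]2cccc(-c3cccc(F)c3)c2)[o:5]1>>O=[C:4]=[O:6].Fc1cccc(-c2ccc[c:8]([N:1]=[C:7]=[O:5])c2)c1`. The step drawn here, read from left to right, is a loss of carbon dioxide from a dioxazolone to an isocyanate (the Lossen type).

What do you see on the left? The dioxazolone is a five-membered ring, running C4, O6, N1, C7, O5 and back to C4. C4 carries a carbonyl oxygen outside the ring and is bonded to both ring oxygens, O6 and O5. What sits on C7? An aryl group, joined through its ring carbon C8. Both ring carbons next to C8 carry hydrogen. That aryl ring bears a second aryl ring meta to C8, and the second ring bears a fluorine meta to the link between the two rings. And N1? It carries no substituent: its two neighbours are O6 and C7. O6 therefore links N1 to C4, and O5 links C7 to C4.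

Which bonds must change? Three bonds break: N1-O6, C4-O5 and C8-C7. One bond forms: C8-N1. The aryl group, bonded to C7 on the left, is bonded to N1 on the right, through the same atom C8. What is new on the right? C4 leaves the ring with O6 and the carbonyl oxygen as carbon dioxide, `O=[C:4]=[O:6]`, and O6-C4 rises to a double bond. N1, C7 and O5 stay in the isocyanate `[O:5]=[C:7]=[N:1][c:8]1cccc(-c2cccc(F)c2)c1`, where N1 now bears the aryl group and C7-O5 rises to a double bond.

Electronic energies in the gas phase, barriers from the reactant at its lowest located minimum; both levels on geometries from B3LYP-D3(BJ)/def2-SVP. At M06-2X/def2-TZVP this step's barrier is 49.8 kcal/mol, at ωB97M-V/def2-TZVP 45.0 kcal/mol: a move by -4.8 kcal/mol. The class's own record, 132 steps computed alike: a median move of -4.2 kcal/mol, eight of ten from -4.8 kcal/mol to -3.6 kcal/mol: this step lies at the lower edge of that span. What to allow for on a next step of this class computed alike: 0.6 kcal/mol around the barrier at M06-2X/def2-TZVP with the class's median added, as in eight of ten or more of these steps. Tried on this step: 45.6 kcal/mol expected, 45.0 kcal/mol found at ωB97M-V/def2-TZVP: off by 0.6 kcal/mol, inside the allowance.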